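`C/[N:4]=[N+:9](\C)[N-:3]C(=O)C(F)(F)F.COC(=O)C[C:8]#[CH:1]>>COC(=O)C[C:8]1=[CH:1][N:3](C(=O)C(F)(F)F)[N:9](C)[N:4]1C`

`CC(=O)[N-:3]/[N+:9](C)=[N:4]/C.COC(=O)C[C:8]#[CH:1]>>COC(=O)C[C:8]1=[CH:1][N:3](C(C)=O)[N:9](C)[N:4]1C`

The pair shown is made of two reactions of a single class: each time, from left to right as drawn, a 1,3-dipolar cycloaddition of an azimine to an alkyne.

The two structures differ in one group, the group on N3: trifluoroacetyl in the trifluoroacetyl member, acetyl in the acetyl member. The left-hand side of each reaction holds two separate molecules. One is the azimine, an open chain of the three nitrogen atoms N4, N9 and N3, with a double bond N4-N9, a formal positive charge on N9 and a formal negative charge on N3. The other is a terminal alkyne with the triple bond C8-C1; C1 bears a hydrogen atom, and C8 is linked through a methylene carbon to a methyl ester group.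

The right-hand side holds one molecule, with a five-membered ring of C1, C8, N4, N9 and N3 and no formal charges. It has two bonds that the left-hand side has not: N4-C8 and N3-C1. N4-N9 drops to a single bond. C8-C1, triple on the left-hand side, is a double bond on the right-hand side. No pair of atoms bonded on the left-hand side stands unbonded on the right-hand side.

The changed group stands on an atom whose bonds change: on the left-hand side on N3 as the charged end of the chain, on the right-hand side on N3 as the ring atom between C1 and N9. Its carbonyl carbon is bonded to N3. The three fluorine atoms of the one member and the three hydrogen atoms of the other stand on the carbon next to the carbonyl carbon, three bonds from N3.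

Only the level changes; the reaction energies stay electronic and in the gas phase; a reaction energy is, for both members, the difference between the separate, relaxed molecules of the two sides, left-hand side subtracted from right-hand side; at neither level is a structure relaxed again: reactants and products stand as optimised at B3LYP-D3(BJ)/def2-SVP; lower means further towards the negative; at 1.0 kcal/mol or less apart, two reaction energies are too close to call.

Taken at M06-2X/def2-TZVP, the reaction energy is -59.0 kcal/mol in the trifluoroacetyl member's case and -63.7 kcal/mol in the acetyl member's; the difference comes to 4.7 kcal/mol, and the lower value belongs to the acetyl member.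

The trifluoroacetyl member has a reaction energy of -61.4 kcal/mol at ωB97M-V/def2-TZVP, the acetyl member one of -66.5 kcal/mol; the two differ by 5.1 kcal/mol, with the acetyl member the lower.

Subtracting the trifluoroacetyl member's reaction energy from the acetyl member's gives the energy of a formal exchange: the acetyl member's reaction forwards, the trifluoroacetyl member's backwards.

Between M06-2X/def2-TZVP and ωB97M-V/def2-TZVP the shifts in reaction energy are -2.4 kcal/mol for the trifluoroacetyl member, -2.8 kcal/mol for the acetyl member; that takes the difference from -4.7 kcal/mol to -5.1 kcal/mol: a change of 0.4 kcal/mol.

Within the class (590 counted pairs from 390 reactions), 0.3 kcal/mol is the median size of a difference's change, 2.8 kcal/mol that of a reaction energy's shift; in eight pairs out of ten the change is 0.7 kcal/mol or less; 488 pairs can be ranked at M06-2X/def2-TZVP, and at ωB97M-V/def2-TZVP the ranking is unchanged in 459, reversed in none and lost, as too close, in 29; the pairs counted for the class include this pair.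

For a pair of the class that was not counted, take the difference at ωB97M-V/def2-TZVP to be its value at M06-2X/def2-TZVP: within 0.7 kcal/mol of that value eight times out of ten; of the 488 ranked pairs the ranking survives in 459; one reaction energy alone shifts by 2.8 kcal/mol in the median, at least double the 0.3 kcal/mol of a difference; what is measured is the change of level, not the error of either level.

This pair: a change of 0.4 kcal/mol in the difference, within the 0.7 kcal/mol that covers eight pairs in ten; the ranking is the same both times: the acetyl member lies lower at M06-2X/def2-TZVP and at ωB97M-V/def2-TZVP.

How often such an estimate holds was counted on some computed cases of the class; for further cases it may hold less often.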